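How far apart do two calculations put the barrier of this step, and what do I allow for on a next one of its kind?

Start with the drawing, `N[CH:5]([C-:9]=[NH2+:3])[C:6](=O)O>>N/[CH:5]=[C:9](\[C:6](=O)O)[NH2:3]`, and with what sits at its reacting atoms: C5 carries an amino group, a hydrogen and the carboxylic acid carbon C6, while its neighbour C9 bears a formal negative charge and is double-bonded to N3, which bears a formal positive charge and two hydrogens.

What changes in this step is this: a carbon-carbon bond forms, a carbon-carbon bond breaks, a carbon-carbon single bond becomes a double bond and a carbon-nitrogen double bond becomes a single bond; the class of this step holds steps that start from one molecule, taken from a public data set and computed anew, that share one pattern of such changes with it.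

For the class it counts which bonds change and which of them share an atom, nothing else in the molecule; no member has more than 10 non-hydrogen atoms.

The reactant is a single molecule with both of its formal charges on the neighbouring atoms C9 and N3, and C9 has no hydrogen. In this step the carboxylic acid group changes carbon: the C6-C9 bond forms and the C6-C5 bond breaks. At the saddle point C5, C6 and C9 form a three-membered ring, with N3 outside it. C9-N3 drops to a single bond, and C9-C5 rises to a double bond. The product is uncharged: C9 now bears the carboxylic acid group and the amino group of N3, and C5 bears an amino group and a hydrogen.

Both barriers are electronic energies in the gas phase, counted from the minimum at the reactant end of the path, on geometries from B3LYP-D3(BJ)/def2-SVP.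

This step's barrier reads 30.8 kcal/mol at M06-2X/def2-TZVP and 32.6 kcal/mol at ωB97M-V/def2-TZVP, a move by +1.8 kcal/mol.

Its class, 137 steps computed alike, has a median of +2.1 kcal/mol for that change, with eight of ten from +1.2 kcal/mol to +2.8 kcal/mol: this step lies inside that span.

Take the barrier at M06-2X/def2-TZVP of a next step computed alike and add the median of its class; the barrier at ωB97M-V/def2-TZVP should lie within 0.9 kcal/mol of that: of the steps counted, eight of ten or more bear that out.

This step's own barriers, 30.8 kcal/mol at M06-2X/def2-TZVP and 32.6 kcal/mol at ωB97M-V/def2-TZVP, differ by 1.8 kcal/mol; with the median added the sum reads 32.9 kcal/mol and misses by 0.3 kcal/mol: within the allowance.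

This step belongs to the 137 steps counted.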